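Before anything else, look at the sulfur and the nitrogen in these structures, and at what each one carries: `CC[S:8]([CH2:5][CH3:9])=[N:1]S(=O)(=O)c1cccc(F)c1>>[CH2:9]=[CH2:5].CC[S:8][NH:1]S(=O)(=O)c1cccc(F)c1`. The step drawn here, read from left to right, is a syn elimination of a sulfilimine over five centres, the nitrogen taking the beta hydrogen, giving an alkene and a sulfenamide.

What sits on the sulfur S8 on the left? You find two ethyl groups and a nitrogen, N1, drawn with a double bond to it. One of these ethyl groups is the reacting one: C5 is its methylene carbon, attached to S8, and C9 is its methyl carbon, which carries H9. The carbons of the other ethyl group have no labels. And what does N1 carry? It bears a sulfonyl group, whose sulfur has two oxygens and a phenyl ring, and that ring has a fluorine meta to the sulfonyl group. You will see no hydrogen on N1 on this side.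

Now turn to the right, where two molecules stand. The small one is ethene, built from C5 and C9 and their hydrogens. The other is the sulfenamide: S8 carries the unlabelled ethyl group, the sulfur-nitrogen bond is drawn single, and N1 bears the sulfonyl group and the former H9.

Which bonds are new, and which are gone? H9-N1 forms as H9 passes from C9 to N1, and H9-C9 breaks. C5-S8 breaks as well, which parts C5 from the sulfur. C9-C5 rises to a double bond.

Each reaction energy is taken between the separate, relaxed molecules of the two sides; the comparison is of electronic energies in the gas phase; one set of geometries, optimised at B3LYP-D3(BJ)/def2-SVP, serves both levels. This step's reaction energy is 2.1 kcal/mol at B3LYP-D3(BJ)/def2-SVP and 6.9 kcal/mol at B3LYP-D3(BJ)/def2-TZVP: the reaction energy shifts by +4.8 kcal/mol. Among the 95 steps counted for this class, the median shift is +3.6 kcal/mol, with eight of ten between +2.5 kcal/mol and +4.8 kcal/mol; this step, one of those counted, lies at the upper end of that span. With a further step of this class in hand, the class's rule gives that step's reaction energy at B3LYP-D3(BJ)/def2-TZVP as the one at B3LYP-D3(BJ)/def2-SVP plus 3.6 kcal/mol, allowing 1.2 kcal/mol, as far as that span reaches from the median; that margin is on the change of level alone. This step by the rule: 2.1 kcal/mol plus 3.6 kcal/mol comes to 5.7 kcal/mol; the calculation at B3LYP-D3(BJ)/def2-TZVP has 6.9 kcal/mol, a gap of 1.2 kcal/mol, inside the margin; taken over unchanged, the value at B3LYP-D3(BJ)/def2-SVP would lie 4.8 kcal/mol from the one at B3LYP-D3(BJ)/def2-TZVP.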